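`C=C/[CH:5]=[C:2](C(F)(F)F)\[CH:9]=[CH:6]/[CH3:8]`

Look first at the atoms that react. C8 is a methyl carbon on C6, C5 carries a vinyl group, and C2 bears the trifluoromethyl group, joined to C5 by a double bond and to C9 by a single bond. The whole step is `C=C/[CH:5]=[C:2](C(F)(F)F)\[CH:9]=[CH:6]/[CH3:8]>>C=C[CH2:5]/[C:2](C(F)(F)F)=[CH:9]\[CH:6]=[CH2:8]`. What has to happen? H8 leaves C8 and arrives at C5, so the H8-C8 bond breaks and the H8-C5 bond forms. C8-C6 rises to a double bond, C9-C2 rises to a double bond, C6-C9 drops to a single bond, and C2-C5 drops to a single bond.

What would you expect from this alone? The forecaster reasoned that the two end carbons would have to pyramidalize and share the hydrogen. It thought the trifluoromethyl group should neither strongly help nor strongly hinder the transfer. It expected the usual barrier for such shifts, and it judged that an uphill step would raise that barrier a little. The forecaster argued that the product would trade extended conjugation and an internal double bond for a skipped arrangement and a terminal double bond. It concluded that both changes would cost stability and leave the product above the reactant.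

How high is the climb, then? Unless something else is named, an energy here is an electronic energy at ωB97M-V/def2-TZVP on geometries from B3LYP-D3(BJ)/def2-SVP in the gas phase, and a barrier is counted from the reactant at its lowest located minimum. For the saddle point the calculation finds a barrier of 42.3 kcal/mol in electronic energy above the reactant at its lowest located minimum at ωB97M-V/def2-TZVP//B3LYP-D3(BJ)/def2-SVP in the gas phase. On the barrier, the blind forecast of 38.0 kcal/mol for the barrier in electronic energy above the reactant at its lowest located minimum at ωB97M-V/def2-TZVP//B3LYP-D3(BJ)/def2-SVP in the gas phase was 4.3 kcal/mol too low. And the two sides of the step? Between them lies a reaction energy of 4.0 kcal/mol in electronic energy between the separate, relaxed molecules of the two sides at ωB97M-V/def2-TZVP//B3LYP-D3(BJ)/def2-SVP in the gas phase. The blind forecast of 7.0 kcal/mol for the reaction energy in electronic energy between the separate, relaxed molecules of the two sides at ωB97M-V/def2-TZVP//B3LYP-D3(BJ)/def2-SVP in the gas phase was 3.0 kcal/mol too high.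

Now keep the same saddle point and change the kind of energy. What do the vibrations do? The zero-point term brings you to a barrier of 39.3 kcal/mol in electronic energy with zero-point energy above the reactant at its lowest located minimum at ωB97M-V/def2-TZVP//B3LYP-D3(BJ)/def2-SVP in the gas phase. One rung on, you reach a barrier of 38.6 kcal/mol in enthalpy above the reactant at its lowest located minimum at ωB97M-V/def2-TZVP//B3LYP-D3(BJ)/def2-SVP in the gas phase. The next rung is a barrier of 40.1 kcal/mol in free energy (harmonic, 1 atm) above the reactant at its lowest located minimum at ωB97M-V/def2-TZVP//B3LYP-D3(BJ)/def2-SVP in the gas phase.

Grimme's treatment places each vibration's entropy between that of a harmonic oscillator and that of a free rotor, the softer the vibration the closer to the rotor, while zero-point energy and enthalpy stay harmonic. Apply it and you get a barrier of 40.0 kcal/mol in free energy (low modes after Grimme, 1 atm) above the reactant at its lowest located minimum at ωB97M-V/def2-TZVP//B3LYP-D3(BJ)/def2-SVP in the gas phase. What about the standard state? The two remaining entries are a barrier of 40.1 kcal/mol in free energy (harmonic, 1 M) above the reactant at its lowest located minimum at ωB97M-V/def2-TZVP//B3LYP-D3(BJ)/def2-SVP in the gas phase and a barrier of 40.0 kcal/mol in free energy (low modes after Grimme, 1 M) above the reactant at its lowest located minimum at ωB97M-V/def2-TZVP//B3LYP-D3(BJ)/def2-SVP in the gas phase.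

Now hold the geometries fixed and change the functional. On the geometries optimised at B3LYP-D3(BJ)/def2-SVP, the saddle point's and those of the minima on both sides, the barrier in electronic energy above the reactant at its lowest located minimum in the gas phase comes to 38.6 kcal/mol at B3LYP-D3(BJ)/def2-SVP, 42.0 kcal/mol at M06-2X/6-311+G(d,p), 42.1 kcal/mol at M06-2X/6-31G(d), 37.8 kcal/mol at PBE0-D3(BJ)/def2-TZVP and 42.3 kcal/mol at ωB97M-V/def2-TZVP. Set each against the geometry's own level. Going from B3LYP-D3(BJ)/def2-SVP to M06-2X/6-311+G(d,p)//B3LYP-D3(BJ)/def2-SVP, in electronic energy in the gas phase, raises the barrier, counted from the reactant at its lowest located minimum, by 3.4 kcal/mol. Going from B3LYP-D3(BJ)/def2-SVP to M06-2X/6-31G(d)//B3LYP-D3(BJ)/def2-SVP, in electronic energy in the gas phase, raises the barrier, counted from the reactant at its lowest located minimum, by 3.5 kcal/mol. Going from B3LYP-D3(BJ)/def2-SVP to PBE0-D3(BJ)/def2-TZVP//B3LYP-D3(BJ)/def2-SVP, in electronic energy in the gas phase, moves the barrier, counted from the reactant at its lowest located minimum, by 0.8 kcal/mol, which counts as about the same.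

Last, what does a surrounding medium do? Going from the gas phase to a conductor-like polarizable continuum model of acetonitrile at B3LYP-D3(BJ)/def2-SVP, in electronic energy, moves the barrier, counted from the reactant at its lowest located minimum, by 0.2 kcal/mol, which counts as about the same, and going from the gas phase to the SMD (solvation model based on density) continuum model of acetonitrile at B3LYP-D3(BJ)/def2-SVP, in electronic energy, moves the barrier, counted from the reactant at its lowest located minimum, by 0.2 kcal/mol, which counts as about the same. Going from the gas phase to a conductor-like polarizable continuum model of toluene at B3LYP-D3(BJ)/def2-SVP, in electronic energy, moves the barrier, counted from the reactant at its lowest located minimum, by 0.1 kcal/mol, which counts as about the same, and going from the gas phase to the SMD (solvation model based on density) continuum model of toluene at B3LYP-D3(BJ)/def2-SVP, in electronic energy, moves the barrier, counted from the reactant at its lowest located minimum, by 0.2 kcal/mol, which counts as about the same.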